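A forecaster working blind could see the drawn structures, the bonds that change, the level and the medium, and could see no number of the calculation. The reaction as drawn is `CO[C:6]([CH:7]=[CH2:5])=[CH2:8].C[C:2](C(=O)C(F)(F)F)=[CH2:1]>>CO[C:6]1=[CH:7][CH2:5][C@@:2](C)(C(=O)C(F)(F)F)[CH2:1][CH2:8]1`. As drawn, from left to right, this step is a Diels-Alder reaction. Partner A is `[CH2:5]=[CH:7][C:6](=[CH2:8])OC`, which bears C5, C6, C7 and C8, and partner B is `[CH2:1]=[C:2](C)C(=O)C(F)(F)F`, which bears C1 and C2. In partner A the methoxy group sits on C6, and C5 and C8 are the two methylene ends. In partner B the carbon C2 carries a methyl group and the trifluoroacetyl group, while C1 is a methylene end. Two new bonds form, C5-C2 and C8-C1, and they close a six-membered ring of carbons. C5-C7, C6-C8 and C2-C1 each drop to a single bond, and C7-C6 rises to a double bond. The methoxy group stays on C6 in the product, and C2 ends up bonded to four carbons.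

The forecaster reasoned that the carbon beta to the carbonyl should carry the largest coefficient and should pair with C8. C8-C1 would then be the shorter bond at the transition state, and C5-C2 would lag at a carbon bearing a methyl and the acyl group. The forecaster expected help from the methoxy group and the ketone for the electronic barrier, and it expected the cost of bringing two molecules together to raise the free-energy barrier. The forecaster concluded that a transition state with both bonds still long and the ring partly formed would be early.

Now to the calculation, and to the geometry of the saddle point. In the optimised transition state the reacting atoms form a ring of six atoms, in the endo arrangement, with the carbonyl group on C2 s-cis. The calculation places a C8-C1 distance of 2.13 Å at the transition state, against a C8-C1 distance of 1.54 Å at the product end of the path. The blind forecast of 2.15 Å for C8-C1 at the transition state was 0.02 Å too long, which counts as a hit. The second new bond comes with a C5-C2 distance of 2.96 Å, against a C5-C2 distance of 1.58 Å at the product end of the path. The blind forecast of 2.50 Å for C5-C2 at the transition state was 0.46 Å too short.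

How far have the bonds come at this point? Here by bond order is meant the Wiberg bond order in the IAO basis, by charge the IAO charge, at B3LYP-D3(BJ)/def2-SVP. The two new bonds show a bond order of 0.41 for C8-C1 at the transition state and a bond order of 0.08 for C5-C2. On partner A the saddle point has a bond order of 1.17 for C7-C6, a bond order of 1.76 for C5-C7 and a bond order of 1.42 for C6-C8. On partner B it has a bond order of 1.45 for C2-C1. C8-C1 stands at 38% of its change in bond order, and C5-C2 stands at 8% of its change in bond order. On average the two forming bonds stand at 23% of their change in bond order, and the step has a synchronicity of 0.35 at the transition state. As to the position of the transition state on the path, the blind forecast that the transition state would be early holds: the transition state is early.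

What of the course of the path? Along the path C5-C2 lags behind C8-C1, and the path runs in two stages through a single transition state, with no minimum between them. The saddle point carries a single imaginary frequency of 271i cm-1. Of the stretching of the two forming bonds in the imaginary mode, C8-C1 makes up 90%, and of the stretching of the two forming bonds in the imaginary mode, C5-C2 makes up 10%.

The energies come next, and for them unless the sentence names something else, read every energy as free energy (harmonic, 1 M) at ωB97M-V/def2-TZVP on geometries from B3LYP-D3(BJ)/def2-SVP in the gas phase and every barrier as measured from the separated molecules. Between the frontier orbitals of the two partners, the gap from the HOMO of partner A to the LUMO of partner B at B3LYP-D3(BJ)/def2-SVP, 3.8 eV, is smaller than the gap from the HOMO of partner B to the LUMO of partner A at B3LYP-D3(BJ)/def2-SVP, 7.0 eV. Bending the partners into their shapes at the saddle point has a price, and the electronic distortion energy of partner A at B3LYP-D3(BJ)/def2-SVP in the gas phase, 14.7 kcal/mol, is larger than that of partner B, 9.7 kcal/mol. The 14.7 kcal/mol of electronic energy to distort partner A, the 9.7 kcal/mol of electronic energy to distort partner B and the electronic interaction energy of -20.6 kcal/mol between them add up to the barrier of 3.8 kcal/mol in electronic energy above the separated molecules at B3LYP-D3(BJ)/def2-SVP in the gas phase. The continuum models enter at this stage: at B3LYP-D3(BJ)/def2-SVP, in electronic energy, the SMD (solvation model based on density) continuum model of toluene in place of the gas phase moves the barrier, counted from the separated molecules, by 0.4 kcal/mol: the two values count as about the same. The last question is the height of the barrier in free energy. Level after level on the same structures (the saddle point and the minima on both sides, from B3LYP-D3(BJ)/def2-SVP), the barrier in free energy (harmonic, 1 M) above the separated molecules in the gas phase reads 17.5 kcal/mol at B3LYP-D3(BJ)/def2-SVP, 17.2 kcal/mol at B3LYP-D3(BJ)/6-31G(d), 22.6 kcal/mol at B3LYP-D3(BJ)/def2-TZVP, 26.7 kcal/mol at ωB97X-D/def2-TZVP and 26.6 kcal/mol at ωB97M-V/def2-TZVP. The blind forecast of 24.0 kcal/mol for the barrier in free energy (harmonic, 1 M) above the separated molecules at ωB97M-V/def2-TZVP//B3LYP-D3(BJ)/def2-SVP in the gas phase was 2.6 kcal/mol too low.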